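`CO[C:7](=[CH2:3])[CH-:4][N+:5](CC(C)C)=[CH2:8]`

We have one bond to make, C8-C3, and it stands in the step as drawn: `CO[C:7](=[CH2:3])[CH-:4][N+:5](CC(C)C)=[CH2:8]>>CO[C:7]1=[CH:4][N:5](CC(C)C)[CH2:8][CH2:3]1`. As drawn, no bond has to break outright, but the drawing asks for other changes on the way. N5-C8 drops to a single bond, C7-C3 drops to a single bond, and C4-C7 rises to a double bond.

Let us read the ends off the board. C8 is the methylene end on the positively charged nitrogen N5. C3 is the methylene end on C7, which carries the methoxy group. C4, with its negative charge, lies between C7 and N5. Joining C8 to C3 gives a five-membered ring that holds N5, C4 and C7, and the product carries no formal charges.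

As drawn, from left to right, this step is a 1,5-electrocyclisation of a C-vinyl azomethine ylide.

We take the saddle point and the minima on both sides as optimised at B3LYP-D3(BJ)/def2-SVP, and each other level is a single point on those geometries. What stands open? How high is the saddle point above the reactant at each level? What does each level give for the whole step? And how far does each barrier stand from the one at the geometry's own level?

The setting, unless another is named: electronic energy, B3LYP-D3(BJ)/def2-SVP, the gas phase, with a barrier measured from the reactant at its lowest located minimum. The saddle point comes first, with a barrier that comes to 13.5 kcal/mol in electronic energy above the reactant at its lowest located minimum at B3LYP-D3(BJ)/def2-SVP in the gas phase. Next on the board goes a barrier that comes to 13.5 kcal/mol in electronic energy above the reactant at its lowest located minimum at B3LYP-D3(BJ)/def2-TZVP//B3LYP-D3(BJ)/def2-SVP in the gas phase. Changing the functional and keeping the basis set of the geometry, we write down a barrier that comes to 12.6 kcal/mol in electronic energy above the reactant at its lowest located minimum at PBE0-D3(BJ)/def2-SVP//B3LYP-D3(BJ)/def2-SVP in the gas phase. Then we add a barrier that comes to 13.9 kcal/mol in electronic energy above the reactant at its lowest located minimum at M06-2X/def2-TZVP//B3LYP-D3(BJ)/def2-SVP in the gas phase. The last entry in this column is a barrier that comes to 12.8 kcal/mol in electronic energy above the reactant at its lowest located minimum at ωB97X-D/def2-TZVP//B3LYP-D3(BJ)/def2-SVP in the gas phase.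

Now we start a second column for the whole step, from the open reactant to the ring. Its top entry is a reaction energy that comes to -34.3 kcal/mol in electronic energy between the reactant and the product, each at its lowest located minimum at B3LYP-D3(BJ)/def2-SVP in the gas phase. Beneath it stands a reaction energy that comes to -32.2 kcal/mol in electronic energy between the reactant and the product, each at its lowest located minimum at B3LYP-D3(BJ)/def2-TZVP//B3LYP-D3(BJ)/def2-SVP in the gas phase. The third line carries a reaction energy that comes to -40.3 kcal/mol in electronic energy between the reactant and the product, each at its lowest located minimum at PBE0-D3(BJ)/def2-SVP//B3LYP-D3(BJ)/def2-SVP in the gas phase. On the fourth we have a reaction energy that comes to -38.1 kcal/mol in electronic energy between the reactant and the product, each at its lowest located minimum at M06-2X/def2-TZVP//B3LYP-D3(BJ)/def2-SVP in the gas phase. The column closes with a reaction energy that comes to -40.7 kcal/mol in electronic energy between the reactant and the product, each at its lowest located minimum at ωB97X-D/def2-TZVP//B3LYP-D3(BJ)/def2-SVP in the gas phase.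

That leaves the last question, and we go back to the barriers, taking the four single points in the same order. For the change of basis set, set against B3LYP-D3(BJ)/def2-SVP, B3LYP-D3(BJ)/def2-TZVP//B3LYP-D3(BJ)/def2-SVP moves the barrier, counted from the reactant at its lowest located minimum, by 0.0 kcal/mol: the two values count as about the same; both barriers are in electronic energy in the gas phase. For the change of functional alone, set against B3LYP-D3(BJ)/def2-SVP, PBE0-D3(BJ)/def2-SVP//B3LYP-D3(BJ)/def2-SVP moves the barrier, counted from the reactant at its lowest located minimum, by 0.9 kcal/mol: the two values count as about the same; both barriers are in electronic energy in the gas phase. On the third line, set against B3LYP-D3(BJ)/def2-SVP, M06-2X/def2-TZVP//B3LYP-D3(BJ)/def2-SVP moves the barrier, counted from the reactant at its lowest located minimum, by 0.4 kcal/mol: the two values count as about the same; both barriers are in electronic energy in the gas phase. And on the fourth, set against B3LYP-D3(BJ)/def2-SVP, ωB97X-D/def2-TZVP//B3LYP-D3(BJ)/def2-SVP moves the barrier, counted from the reactant at its lowest located minimum, by 0.7 kcal/mol: the two values count as about the same; both barriers are in electronic energy in the gas phase.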